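Here is the whole of what we have to go on: `O=[C:5]=[CH2:1].CC(C)(C(F)(F)F)[C:4]#[CH:8]>>CC(C)(C(F)(F)F)[C:4]1=[CH:8][C:5](=O)[CH2:1]1`. The step drawn here, read from left to right, is a [2+2] cycloaddition of a ketene with an alkyne to a cyclobutenone. Partner A is `[CH2:1]=[C:5]=O`, which bears C1 and C5, and partner B is `[CH:8]#[C:4]C(C)(C)C(F)(F)F`, which bears C4 and C8.

What came to the forecaster's mind at the sight of these structures? The forecaster reasoned that C5 was the electrophilic site of the ketene. It reasoned that the terminal carbon C8 would be the natural point of attack. Now read the drawing yourself. Partner A has two carbons joined by a double bond, and the oxygen stands on C5. Partner B has a triple bond between C4 and C8. C8 carries one hydrogen, and C4 carries a quaternary carbon with two methyl groups and a trifluoromethyl group. Two bonds form, C1-C4 and C5-C8, while C1-C5 drops to a single bond and C4-C8 drops to a double bond. The product is a four-membered ring of carbon atoms.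

How should such a pair come together? The forecaster pictured a concerted but strongly asynchronous approach, with C5-C8 going ahead of C1-C4. And how high should the climb be? The forecaster argued that the quaternary carbon with its trifluoromethyl group would be inductively withdrawing and would make the alkyne a poorer nucleophile. It also thought that a stiff triple bond would make a poor partner for a ketene. The forecaster judged that both points would raise the barrier.

What about the geometry? The forecaster pictured C5-C8 as partly made at the transition state. The forecaster pictured C1-C4 as barely started. It reasoned that a strongly exothermic step with one bond partly made and the other not would give a transition state neither clearly reactant-like nor clearly product-like. The forecaster concluded that the transition state would be central.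

Now to the calculation, and you begin at the saddle point, which carries a single imaginary frequency of 333i cm-1. The optimised structure has C5-C8 at 1.66 Å at the transition state, and the forecast of 2.10 Å for C5-C8 was 0.44 Å too long. Next comes the other new bond, with C1-C4 at 2.58 Å. The forecast of 2.75 Å for C1-C4 was 0.17 Å too long. The closed ring of the product has C5-C8 at 1.49 Å at the product end of the path and C1-C4 at 1.53 Å. What does the motion across the saddle point look like? C1-C4 makes up 59% of the stretching of the two forming bonds in the imaginary mode, and C5-C8 makes up 41% of the stretching of the two forming bonds in the imaginary mode.

Now the electrons. Bond orders are Wiberg bond orders in the IAO basis and charges are IAO charges, at B3LYP-D3(BJ)/def2-SVP. The new bonds stand at a bond order of 0.67 for C5-C8 at the transition state and a bond order of 0.27 for C1-C4. Inside the partners the calculation has a bond order of 1.43 for C1-C5 and a bond order of 2.18 for C8-C4. How far along is each new bond? C5-C8 stands at 65% of its change in bond order, and C1-C4 stands at 27% of its change in bond order. The two forming bonds have made 46% of their change in bond order on average, with a synchronicity of 0.59 at the transition state. The blind forecast that the transition state would be central holds: this is a central transition state. Along the path the bonds change in one stage, and along the path C5-C8 changes before C1-C4. Where does the charge go? Partner B has given up 0.22 e of charge at the transition state, and partner A has taken up 0.22 e of charge at the transition state.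

What does it cost to reach this shape? What follows is electronic energy at ωB97X-D/def2-TZVP on geometries from B3LYP-D3(BJ)/def2-SVP in the gas phase wherever nothing else is named, with each barrier counted from the separated molecules. The electronic distortion energy of partner B at B3LYP-D3(BJ)/def2-SVP in the gas phase, 11.4 kcal/mol, is smaller than that of partner A, 30.6 kcal/mol. The 30.6 kcal/mol of electronic energy to distort partner A, the 11.4 kcal/mol of electronic energy to distort partner B and the electronic interaction energy of -19.4 kcal/mol between them add up to the barrier of 22.6 kcal/mol in electronic energy above the separated molecules at B3LYP-D3(BJ)/def2-SVP in the gas phase. The step as a whole comes with a reaction energy of -41.8 kcal/mol in electronic energy between the separate, relaxed molecules of the two sides at ωB97X-D/def2-TZVP//B3LYP-D3(BJ)/def2-SVP in the gas phase. So how high is the climb? The barrier in electronic energy above the separated molecules in the gas phase, always with the saddle point and the minima on both sides as optimised at B3LYP-D3(BJ)/def2-SVP, comes to 22.6 kcal/mol at B3LYP-D3(BJ)/def2-SVP, 24.9 kcal/mol at B3LYP/6-31G(d), 31.8 kcal/mol at M06-2X/def2-TZVP, 21.8 kcal/mol at PBE0-D3(BJ)/def2-TZVP and 29.2 kcal/mol at ωB97X-D/def2-TZVP. The blind forecast of 30.0 kcal/mol for the barrier in electronic energy above the separated molecules at ωB97X-D/def2-TZVP//B3LYP-D3(BJ)/def2-SVP in the gas phase was 0.8 kcal/mol too high, which counts as a hit.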